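The question is how far along its path the saddle point of this step lies, how that goes with the reaction energy, and where the step stands among its like.

At the reactant end of the path, before any bond has started to change, the molecule is `c1coc(/[CH:1]=[CH:7]\[CH2:6][SiH3:2])c1`. The product end of the path is `c1coc([C@@H:1]([SiH3:2])[CH:7]=[CH2:6])c1`. The step drawn here, read from left to right, is a 1,3-silyl shift of an allylsilane.

Take the reactant atom by atom. Si2 carries three hydrogens and is bonded to C6. C6 is a methylene carbon, bonded to Si2 and to C7. C7 bears one hydrogen and is joined by a double bond to C1. C1 bears one hydrogen and the furan ring, attached through the ring carbon next to the ring oxygen. The furan ring has five ring atoms, four of them carbon and one oxygen. As drawn, none of its bonds changes.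

Three carbons and one silicon carry the change. One bond forms, one bond breaks, and two others change their order. Si2-C1 forms: this new bond places the silyl group on the carbon that bears the furan ring. Si2-C6 breaks, and C6 is left with its two hydrogens and its bond to C7. C6-C7 rises to a double bond. C7-C1 drops to a single bond. C7 stays bonded to both C1 and C6 in the same step, and the silyl group passes from one end of this three-carbon chain to the other.

Now the groups at the reacting atoms. Si2 bears hydrogens alone, on both sides of the reaction. C6 and C7 bear hydrogens alone, and C7 stands next to the ring-bearing carbon in the reactant and in the product. The sole group other than hydrogen and silyl on the three chain carbons is the furan ring on C1.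

In the product, C1 is bonded to Si2, C7, the ring and one hydrogen. These are four different groups, and the product is drawn with a defined configuration at C1. C7 bears one hydrogen and is joined by a double bond to C6, a terminal methylene carbon.

Counted from the minimum at the reactant end of the path, the energies are electronic, at B3LYP-D3(BJ)/def2-SVP in the gas phase; how far a bond has come is measured by the share made of its change in Wiberg bond order from end to end of the path. This step's barrier is 49.5 kcal/mol and its reaction energy +8.5 kcal/mol. At the saddle point Si2-C1 measures 2.40 Å (bond order 0.22) and Si2-C6 measures 2.44 Å (bond order 0.19). The 45 steps of its class, computed alike, have a median of 52% for how far the two forming and breaking bonds have come at the saddle point, and eight of ten lie between 50% and 54%; here it is 52% on the mean: this step lies inside that span. Halved at the median of their reaction energies, +4.2 kcal/mol, these steps show a median of 51% at the saddle points of the less uphill half and of 53% in the other half: in this class the bonds have come less far at the saddle points of the less uphill steps; this step is of the more uphill half. Its class beside two others computed alike, in the order of their median reaction energies; each gives that median and the median of how far the bonds have come at the saddle points: 524 steps of the kind a 1,3-dipolar cycloaddition of a sulfine (a thiocarbonyl oxide) to an alkyne: -57.1 kcal/mol, 30%; 397 steps of the kind a 1,3-dipolar cycloaddition of a nitrone to an alkene: -20.2 kcal/mol, 39%; this step's own class, 45 steps: +4.2 kcal/mol, 52%. Over the steps of this step's class the bond in Si2-C1's place is the further along at the saddle point in 0 of every 100, the one in Si2-C6's place in 100; in 0 the two are level or no call can be made; in this step Si2-C6 is the further along. Within 2 points of the median of this step's class: there lie eight of ten or more of its steps, and so much a next step of the class has to allow for; less far the less uphill that next step is. At the more reliable ωB97M-V/def2-TZVP the median reaction energy for the 1,3-dipolar cycloaddition of a sulfine to an alkyne would be about -49 kcal/mol in place of -57.1 kcal/mol.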